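`C/[CH:7]=[C:6](C)\[CH:3]=[CH:1]/N`

C1-C7 is the one bond that has to form in this ring closure. C6-C7 drops to a single bond, C3-C1 drops to a single bond, and C6-C3 rises to a double bond, and the open chain of C7, C6, C3 and C1 ends as a four-membered ring. The hydrogen member runs as `C/[CH:7]=[C:6](C)\[CH:3]=[CH:1]/N>>C[CH:7]1[CH:1](N)[CH:3]=[C:6]1C`: methyl groups stand on C6 and C7, an amino group stands on C1, and C7 also carries a hydrogen. The amino member, `C/[C:7](N)=[C:6](C)\[CH:3]=[CH:1]/N`, has an amino group in place of that hydrogen on C7, the rest of the structure is unchanged, and it closes to `C[C:6]1=[CH:3][C@@H:1](N)[C@@:7]1(C)N`. The varied group sits directly on an atom that gains a bond, at one end of C1-C7, and C1 at the other end bears the amino group common to both members. What does this one exchange do to the barrier? Where does each step end? How long is the forming bond at each transition state? What charge sits on the two atoms that it joins?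

The level is ωB97M-V/def2-TZVP//B3LYP-D3(BJ)/def2-SVP in the gas phase and the energies are given in electronic energy, unless something else is named; a barrier is counted from the minimum at the reactant end of the path. In the calculation, going from the hydrogen member to the amino member lowers the barrier in electronic energy above the minimum at the reactant end of the path at ωB97M-V/def2-TZVP//B3LYP-D3(BJ)/def2-SVP in the gas phase by 10.5 kcal/mol, from 58.2 kcal/mol to 47.7 kcal/mol. How far does this effect hang on the method behind the energies? The hydrogen member has a barrier of 55.2 kcal/mol in electronic energy above the minimum at the reactant end of the path at B3LYP-D3(BJ)/def2-SVP in the gas phase for the hydrogen member. The amino member has a barrier of 46.1 kcal/mol in electronic energy above the minimum at the reactant end of the path at B3LYP-D3(BJ)/def2-SVP in the gas phase for the amino member. By the computed energies of `CC1=CC(N)C1C` and `CC1=C[C@@H](N)[C@@]1(C)N`, the reaction energy in electronic energy between the minima at the two ends of the path at ωB97M-V/def2-TZVP//B3LYP-D3(BJ)/def2-SVP in the gas phase for the hydrogen member, 10.4 kcal/mol, is lower than that for the amino member, 11.7 kcal/mol.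

Now the transition states, each with a ring of four reacting atoms: C1, C3, C6 and C7. The charges are IAO charges and the bond orders are of Wiberg's kind, in the IAO basis, at B3LYP-D3(BJ)/def2-SVP. The exchange was made on C7. The bond to look at next is the forming one at that atom, C1-C7. In the optimised structures, C1-C7 at the transition state of the hydrogen member, 2.29 Å, is longer than C7-C1 at the transition state of the amino member, 2.21 Å. Along the path, the transition state is central in both members. The atom that carries the exchange is C7. Among the computed charges, the charge on C7 at the transition state of the amino member, 0.11 e, is more positive than that at the transition state of the hydrogen member, -0.19 e. Its partner in the forming bond is C1, with the same amino group in both members. At this atom, the charge on C1 at the transition state of the amino member, -0.05 e, is more negative than that at the transition state of the hydrogen member, 0.02 e. Does the charge on C1 at the transition state go along with the barrier here? In this pair the lower barrier in electronic energy above the minimum at the reactant end of the path at ωB97M-V/def2-TZVP//B3LYP-D3(BJ)/def2-SVP in the gas phase goes with the more negative charge on C1 at the transition state.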